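Question: for the hydrogen shift that turns `FC(F)(F)C(F)(F)[CH:9]1[CH:4]=[CH:6][CH:2]=[CH:1]1` into `FC(F)(F)C(F)(F)C1=CC=CC1`, how high is the barrier at each of the levels applied to one set of optimised structures?

Answer. The bonds come first. H9-C9 breaks and H9-C1 forms. H9 leaves C9, the ring carbon that carries the pentafluoroethyl group, and arrives at C1, the ring carbon next to it. The ring is a ring of five carbon atoms, and it stays closed throughout. The double bonds have to move along with the hydrogen. C9-C4 rises to a double bond and C4-C6 drops to a single bond. C6-C2 rises to a double bond and C2-C1 drops to a single bond. With labels the whole change is `FC(F)(F)C(F)(F)[C@H:9]1[CH:4]=[CH:6][CH:2]=[CH:1]1>>FC(F)(F)C(F)(F)[C:9]1=[CH:4][CH:6]=[CH:2][CH2:1]1`. In the reactant the fluorinated chain stands on the saturated ring carbon. In the product it stands on C9 as one end of the diene, and C1 is the methylene carbon of the ring.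

The structures tell which bonds change, and they leave two things open. How high is the saddle point above the reactant? On which side of the reactant does the product lie in energy? One convention is needed for what comes next: energies are given in electronic energy at B3LYP-D3(BJ)/def2-SVP in the gas phase, unless something else is named, and a barrier is counted from the reactant at its lowest located minimum. The saddle point and the minima on both sides were optimised at that level, and every other level named below is a single point on those structures.

At the geometry's own level the calculation finds a barrier of 25.9 kcal/mol in electronic energy above the reactant at its lowest located minimum at B3LYP-D3(BJ)/def2-SVP in the gas phase. The step comes with a reaction energy in electronic energy between the separate, relaxed molecules of the two sides at B3LYP-D3(BJ)/def2-SVP in the gas phase that comes to -2.9 kcal/mol.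

The next level keeps the name of the method and takes the other basis set. There the saddle point stands at a barrier of 26.7 kcal/mol in electronic energy above the reactant at its lowest located minimum at B3LYP-D3(BJ)/def2-TZVP//B3LYP-D3(BJ)/def2-SVP in the gas phase. Against the starting level, in electronic energy in the gas phase, the change from B3LYP-D3(BJ)/def2-SVP to B3LYP-D3(BJ)/def2-TZVP//B3LYP-D3(BJ)/def2-SVP moves the barrier, counted from the reactant at its lowest located minimum, by 0.8 kcal/mol, which counts as about the same. For the two sides of the step this level gives a reaction energy in electronic energy between the separate, relaxed molecules of the two sides at B3LYP-D3(BJ)/def2-TZVP//B3LYP-D3(BJ)/def2-SVP in the gas phase that comes to -3.4 kcal/mol.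

Then comes the second of the triple-zeta levels, with a barrier of 25.4 kcal/mol in electronic energy above the reactant at its lowest located minimum at M06-2X/def2-TZVP//B3LYP-D3(BJ)/def2-SVP in the gas phase. As for the shift, in electronic energy in the gas phase, the change from B3LYP-D3(BJ)/def2-SVP to M06-2X/def2-TZVP//B3LYP-D3(BJ)/def2-SVP moves the barrier, counted from the reactant at its lowest located minimum, by 0.6 kcal/mol, which counts as about the same. The product side is reached with a reaction energy in electronic energy between the separate, relaxed molecules of the two sides at M06-2X/def2-TZVP//B3LYP-D3(BJ)/def2-SVP in the gas phase that comes to -2.5 kcal/mol.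

The third of them yields a barrier of 23.7 kcal/mol in electronic energy above the reactant at its lowest located minimum at PBE0-D3(BJ)/def2-TZVP//B3LYP-D3(BJ)/def2-SVP in the gas phase. Here, in electronic energy in the gas phase, the change from B3LYP-D3(BJ)/def2-SVP to PBE0-D3(BJ)/def2-TZVP//B3LYP-D3(BJ)/def2-SVP lowers the barrier, counted from the reactant at its lowest located minimum, by 2.2 kcal/mol. Its single points on the minima lead to a reaction energy in electronic energy between the separate, relaxed molecules of the two sides at PBE0-D3(BJ)/def2-TZVP//B3LYP-D3(BJ)/def2-SVP in the gas phase that comes to -3.5 kcal/mol.

One level is left, and it shares its basis set with the geometry's own level. What does it make of the same saddle point? The answer is a barrier of 25.5 kcal/mol in electronic energy above the reactant at its lowest located minimum at ωB97X-D/def2-SVP//B3LYP-D3(BJ)/def2-SVP in the gas phase. Set beside the starting value, in electronic energy in the gas phase, the change from B3LYP-D3(BJ)/def2-SVP to ωB97X-D/def2-SVP//B3LYP-D3(BJ)/def2-SVP moves the barrier, counted from the reactant at its lowest located minimum, by 0.5 kcal/mol, which counts as about the same. The step closes there with a reaction energy in electronic energy between the separate, relaxed molecules of the two sides at ωB97X-D/def2-SVP//B3LYP-D3(BJ)/def2-SVP in the gas phase that comes to -2.8 kcal/mol.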